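The alkyne `[CH:7]#[C:2]COC` is terminal: C7 bears one hydrogen, and C2 bears a methoxymethyl group, whose methylene carbon links C2 to the ether oxygen. The borane `C[BH:6]C` is dimethylborane, with two methyl groups and H6 on B6. The step as drawn is `COC[C:2]#[CH:7].C[BH:6]C>>COC/[CH:2]=[CH:7]/[B:6](C)C`. The step drawn here, read from left to right, is a hydroboration of an alkyne by a free monomeric borane, boron and hydrogen adding to one side over four centres. The product side holds one molecule, the alkenylborane `COC/[CH:2]=[CH:7]/[B:6](C)C`. Two bonds are new, C7-B6 and C2-H6, and one is gone, B6-H6, as H6 passes from B6 to C2. The triple bond C7-C2 is drawn as a double bond in the product. Boron stands on the terminal carbon, and H6 on the carbon that bears the methoxymethyl group. In the product, B6 is bonded to three carbons: C7 and two methyl carbons. The drawn double bond has B6 and the methoxymethyl group trans to each other. The geometries come from B3LYP-D3(BJ)/def2-SVP and stay the same at both levels; a reaction energy is the difference between the separate, relaxed molecules of the two sides; the energies are electronic, in the gas phase. This step's reaction energy is -51.1 kcal/mol at B3LYP/def2-SVP and -55.9 kcal/mol at B3LYP-D3(BJ)/def2-SVP, a shift of -4.8 kcal/mol. Within the class, over 104 counted steps, the shift has a median of -5.3 kcal/mol, eight of ten from -8.0 kcal/mol to -4.2 kcal/mol; this step, one of those counted, lies inside that span. With a further step of this class in hand, the reaction energy at B3LYP-D3(BJ)/def2-SVP is estimated as the one at B3LYP/def2-SVP less 5.3 kcal/mol; 2.7 kcal/mol is the margin, that span's farthest reach from its median; the margin is on the shift between the two levels alone, not on how accurate either level is. For this step the rule yields -51.1 kcal/mol less 5.3 kcal/mol, that is -56.4 kcal/mol; the value computed at B3LYP-D3(BJ)/def2-SVP is -55.9 kcal/mol, 0.5 kcal/mol away, inside the margin.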